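Student: In `[H]/[O+:5]=[C-:6]\[CH:1](N)C(C)=O>>CC(=O)/[C:1](N)=[CH:6]\[OH:5]`, how does the hydrogen get from one carbon to its neighbour, and where along the way does the energy peak?

Tutor: Start with the ring in which everything happens. The reacting atoms C1, C6 and H1 form a ring of three atoms at the transition state: two neighbouring carbons and the hydrogen that passes between them. In the reactant `[H]/[O+:5]=[C-:6]\[CH:1](N)C(C)=O`, H1 sits on C1, the carbon that also bears the amino group and the acetyl group. Next to it stands C6, drawn with a negative formal charge and joined to O5, which is drawn with a positive formal charge and carries its own hydrogen. In the product `CC(=O)/[C:1](N)=[CH:6]\[OH:5]`, the former H1 stands on C6, and O5 is an ordinary hydroxyl oxygen.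

Now read off the bonds. C1-H1 breaks. C6-H1 forms. C1-C6 rises to a double bond. C6-O5 drops to a single bond. The amino group, the acetyl group and the hydrogen on O5 stay where they are drawn.

That leaves several things open. Where on the path does the transition state lie? How far have the old and the new bond to H1 each come when the molecule reaches it? How high is the top? And what does the molecule look like close to the product end?

Two conventions are needed for the walk: the bond orders are of Wiberg's kind, in the IAO basis, and energies are given in electronic energy at B3LYP-D3(BJ)/def2-SVP in the gas phase, unless something else is named, and a barrier is counted from the minimum at the reactant end of the path.

Let us follow H1 from the reactant end. The place to look at is the top of the path, where the hydrogen stands between its two carbons; watch both distances to H1 and the bond order that belongs to each. In the computed path, at 52% of the stretch of the path in which the bonds change the electronic energy at B3LYP-D3(BJ)/def2-SVP in the gas phase is 25.4 kcal/mol above the minimum at the reactant end of the path, with C6-H1 at 1.37 Å (bond order 0.41), C1-H1 at 1.32 Å (0.48). As for the location of the saddle point, judged by how far the bond changes have come, the transition state is central. You also asked, in effect, which of the two bonds to H1 has the lead there; the calculation finds that C1-H1 and C6-H1 are about equally far along at the transition state. On the question whether the changes come in separate episodes, along the path the bonds change in one stage.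

For the height of the top, the path itself has a 25.4 kcal/mol barrier in electronic energy above the minimum at the reactant end of the path at B3LYP-D3(BJ)/def2-SVP in the gas phase. A second energy evaluation on the same geometries yields a 26.4 kcal/mol barrier in electronic energy above the minimum at the reactant end of the path at ωB97M-V/def2-TZVP//B3LYP-D3(BJ)/def2-SVP in the gas phase.

Student: And beyond the top?

Tutor: Keep your eye on the same two distances, and on the sign of the energy against the starting minimum. Ask yourself which carbon holds H1 now, and what remains of the contact with the other one. Close to the product end, at 94% of the stretch of the path in which the bonds change the electronic energy at B3LYP-D3(BJ)/def2-SVP in the gas phase is 3.8 kcal/mol below the minimum at the reactant end of the path, with C6-H1 at 1.15 Å (bond order 0.87), C1-H1 at 1.73 Å (0.06).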